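Student: How close can someone get to the barrier and the transition state of this step from the structures alone?

Tutor: Let us begin with what the forecaster had. It could see the two structures, the bonds that change, the level and the medium, but it could see no number of the calculation. The reaction in front of it is this one: `C1C[N+:5]([O-:4])=[CH:3]C1.CCOC[C:1]#[CH:2]>>CCOC[C:1]1=[CH:2][O:4][N:5]2CCC[C@H:3]21`. As drawn, from left to right, this step is a 1,3-dipolar cycloaddition of a nitrone to an alkyne. Partner A is `[O-:4][N+:5]1=[CH:3]CCC1`, which bears C3, O4 and N5, and partner B is `[CH:2]#[C:1]COCC`, which bears C1 and C2.

Read the drawing with me, atom by atom. Partner A is a five-membered ring in which N5 carries O4 and is double-bonded to C3. Partner B has a triple bond between C1 and C2; C1 carries the ethoxymethyl group and C2 is the terminal carbon. On the right, C3 is bonded to C1 and O4 is bonded to C2, so two bonds form, and a new five-membered ring of C1, C2, O4, N5 and C3 is drawn fused to the ring of partner A. C1-C2 is drawn double there, and C3-N5 is drawn single.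

Now follow the forecaster's thinking. The forecaster reasoned that the ethoxymethyl group should get in the way of C3 at C1. It expected this orientation to push the barrier slightly above that of the opposite one. It also expected a bending cost at both alkyne carbons. The forecaster concluded that these costs should set the barrier, counted from the separated molecules.

The forecaster mistook C3 for the more nucleophilic end of the dipole, which in a nitrone is the oxygen. It expected the carbon-carbon bond to be the more advanced of the two at the transition state, with the oxygen-carbon bond lagging at a greater distance. It reasoned that both distances should stay remote from their final values and that the alkyne should be only partly bent. The forecaster concluded that the transition state should be central.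

Now to the calculation, and to the height of the climb. What follows is electronic energy at ωB97M-V/def2-TZVP on geometries from B3LYP-D3(BJ)/def2-SVP in the gas phase, with each barrier counted from the separated molecules, wherever nothing else is named. A first answer is a barrier of 7.1 kcal/mol above the separated molecules, in electronic energy at B3LYP-D3(BJ)/def2-SVP in the gas phase. The main answer is a barrier of 12.8 kcal/mol above the separated molecules, in electronic energy at ωB97M-V/def2-TZVP//B3LYP-D3(BJ)/def2-SVP in the gas phase. The blind forecast of 19.0 kcal/mol for the barrier in electronic energy above the separated molecules at ωB97M-V/def2-TZVP//B3LYP-D3(BJ)/def2-SVP in the gas phase was 6.2 kcal/mol too high.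

The path runs in one stage. The step as a whole carries a reaction energy of -51.5 kcal/mol between the separate, relaxed molecules of the two sides, in electronic energy at ωB97M-V/def2-TZVP//B3LYP-D3(BJ)/def2-SVP in the gas phase.

How is the climb shared between the partners? The electronic distortion energy of partner A at B3LYP-D3(BJ)/def2-SVP in the gas phase, 13.3 kcal/mol, and that of partner B, 12.5 kcal/mol, are about the same. Set beside those two costs is an electronic interaction energy of -18.8 kcal/mol between the two distorted partners at the transition state at B3LYP-D3(BJ)/def2-SVP in the gas phase.

Next, the two new bonds. Start at the finished ring, with C3-C1 measuring 1.51 Å at the product end of the path. The optimised structure of the saddle point has C3-C1 measuring 2.22 Å at the transition state. The forecast of 2.20 Å for C3-C1 was 0.02 Å too short, which counts as a hit.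

The oxygen side comes next, and its finished ring has O4-C2 measuring 1.35 Å at the product end of the path. The saddle point of the calculation has O4-C2 measuring 2.05 Å at the transition state. The forecast of 2.35 Å for O4-C2 was 0.30 Å too long.

That leaves the look of the transition state. The bond orders are of Wiberg's kind, in the IAO basis and the charges are IAO charges, at B3LYP-D3(BJ)/def2-SVP. The new bonds carry a C3-C1 bond order of 0.33 at the transition state and an O4-C2 bond order of 0.35. Beside them stand a C3-N5 bond order of 1.36, a C1-C2 bond order of 2.47 and an O4-N5 bond order of 1.23. C3-C1 has covered 33% of the way to its product bond order, and O4-C2 has covered 31% of the way to its product bond order. The two forming bonds have made 32% of their change in bond order on average, with a synchronicity of 0.97 at the transition state. At the transition state, C3-C1 and O4-C2 are about equally far along. As for where the saddle point lies on the path, the blind forecast that the transition state would be central does not hold: the saddle point is early.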